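At the reactant end of the path the molecule is the ring as drawn, `O=[S:2]1(=O)[CH2:3][CH:5]=[C:7](c2ccccc2Cl)[CH2:6]1`, and a sceptic begins by asking what a drawing can settle at all. It can settle what is joined to what. The sulfur ring of the reactant has five members. S2 carries two oxygens and is bonded to the methylene carbons C3 and C6. C3 is bonded to C5, which bears a hydrogen. C6 is bonded to C7, which bears the chlorophenyl group, and C5 and C7 share the double bond of the ring.

The drawing also settles where the atoms have to end up. The product end holds sulfur dioxide, `O=[S:2]=O`, and the diene `[CH2:3]=[CH:5][C:7](=[CH2:6])c1ccccc1Cl`. Getting there takes a definite list of changes. C3-S2 breaks and C6-S2 breaks. C3-C5 rises to a double bond, C7-C6 rises to a double bond, and C5-C7 drops to a single bond.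

What the drawing leaves open is everything about the passage between the two ends. How high is the barrier? Where on the path does the transition state lie? And do C3-S2 and C6-S2 change together or one after the other? The two carbons on sulfur carry different neighbours, which makes the last question worth asking. Each of these needs a number, and a number needs its terms. Energies are given in electronic energy at B3LYP-D3(BJ)/def2-SVP in the gas phase, unless something else is named, and a barrier is counted from the minimum at the reactant end of the path. By bond order is meant the Wiberg bond order in the IAO basis.

Now take the pair of bonds to S2 and ask where they stand at the top of the profile. At 48% of the stretch of the path in which the bonds change the electronic energy at B3LYP-D3(BJ)/def2-SVP in the gas phase is 19.3 kcal/mol above the minimum at the reactant end of the path, with C3-S2 at 2.44 Å (bond order 0.29), C6-S2 at 2.18 Å (0.42). What has to be known about this spot is its place on the path. The transition state lies at 48% of the stretch of the path in which the bonds change, and judged by how far the bond changes have come, the transition state is central.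

How high is that top? The climb from the reactant comes out as a barrier of 19.3 kcal/mol in electronic energy above the minimum at the reactant end of the path at B3LYP-D3(BJ)/def2-SVP in the gas phase. A sceptic asks for a second opinion on the same structures, and the calculation supplies a barrier of 33.4 kcal/mol in electronic energy above the minimum at the reactant end of the path at ωB97M-V/def2-TZVP//B3LYP-D3(BJ)/def2-SVP in the gas phase.

That leaves the question of sequence, and for it each bond to sulfur needs its own mark along the path. C3-S2 reaches half of its change at 40% of the stretch of the path in which the bonds change, and C6-S2 reaches half of its change at 51% of that stretch. Does the path break up into separate events? Along the path the bonds change in one stage.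

One more check remains on the other side of the transition state, on the way to the diene and sulfur dioxide, and it concerns the same pair of bonds: at 75% of the stretch of the path in which the bonds change the electronic energy at B3LYP-D3(BJ)/def2-SVP in the gas phase is 13.9 kcal/mol above the minimum at the reactant end of the path, with C3-S2 at 2.72 Å (bond order 0.10), C6-S2 at 2.50 Å (0.17).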